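`Cc1cc(C#N)c[n:3][c:2]1[N:1]=[N+:8]=[N-:6]`

A: Take N3-N6, the one bond to be made in `Cc1cc(C#N)c[n:3][c:2]1[N:1]=[N+:8]=[N-:6]>>Cc1cc(C#N)c[n:3]2[c:2]1[n:1][n:8][n:6]2`, with none drawn as breaking.

B: Where do those two atoms sit?

A: N6 is the end nitrogen of the chain N1, N8, N6 on C2, and N3 is the ring nitrogen bonded to C2. The methyl group stands on the other ring neighbour of C2, and the cyano group is drawn unchanged on both sides.

The step drawn here, read from left to right, is an azide-tetrazole ring closure.

B: What does the product look like?

A: It carries a new five-membered ring, fused to the six-membered ring of the starting azide.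

B: How high is the saddle point on the way there, and how far does that height depend on what is counted?

A: Here the level is ωB97M-V/def2-TZVP//B3LYP-D3(BJ)/def2-SVP in the gas phase, energies are told in electronic energy and a barrier is measured from the reactant at its lowest located minimum, save where something else is named. The step then has a barrier of 20.3 kcal/mol at ωB97M-V/def2-TZVP//B3LYP-D3(BJ)/def2-SVP in the gas phase, in electronic energy, above the reactant at its lowest located minimum.

B: And with zero-point energy?

A: Zero-point energy is the vibrational energy that a molecule keeps even in its lowest vibrational state. With that term, the calculation has a barrier of 19.7 kcal/mol at ωB97M-V/def2-TZVP//B3LYP-D3(BJ)/def2-SVP in the gas phase, in electronic energy with zero-point energy, above the reactant at its lowest located minimum.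

B: Enthalpy?

A: The step shows a barrier of 19.2 kcal/mol at ωB97M-V/def2-TZVP//B3LYP-D3(BJ)/def2-SVP in the gas phase, in enthalpy, above the reactant at its lowest located minimum.

B: Free energy?

A: Here the step comes out with a barrier of 20.6 kcal/mol at ωB97M-V/def2-TZVP//B3LYP-D3(BJ)/def2-SVP in the gas phase, in free energy (harmonic, 1 atm), above the reactant at its lowest located minimum.

B: Does the treatment of low modes touch that?

A: The low-mode treatment brings a barrier of 20.4 kcal/mol at ωB97M-V/def2-TZVP//B3LYP-D3(BJ)/def2-SVP in the gas phase, in free energy (low modes after Grimme, 1 atm), above the reactant at its lowest located minimum.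

B: And the standard state?

A: The harmonic treatment then has a barrier of 20.6 kcal/mol at ωB97M-V/def2-TZVP//B3LYP-D3(BJ)/def2-SVP in the gas phase, in free energy (harmonic, 1 M), above the reactant at its lowest located minimum. The low-mode treatment has a barrier of 20.4 kcal/mol at ωB97M-V/def2-TZVP//B3LYP-D3(BJ)/def2-SVP in the gas phase, in free energy (low modes after Grimme, 1 M), above the reactant at its lowest located minimum.

B: What do these kinds of energy do at the level that made the geometries?

A: For enthalpy, going from electronic energy to enthalpy at B3LYP-D3(BJ)/def2-SVP in the gas phase lowers the barrier, counted from the reactant at its lowest located minimum, by 1.1 kcal/mol. For the low-mode free energy, going from electronic energy to free energy (low modes after Grimme, 1 atm) at B3LYP-D3(BJ)/def2-SVP in the gas phase moves the barrier, counted from the reactant at its lowest located minimum, by 0.1 kcal/mol: the two values count as about the same.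

B: Now hold the geometries and change the level. What comes out?

A: Keeping the structures of the saddle point and of the minima on both sides as B3LYP-D3(BJ)/def2-SVP gave them, the barrier in electronic energy above the reactant at its lowest located minimum in the gas phase is 20.8 kcal/mol at B3LYP-D3(BJ)/def2-SVP, 20.2 kcal/mol at PBE0-D3(BJ)/def2-TZVP, 21.2 kcal/mol at ωB97X-D/6-311+G(d,p), 22.2 kcal/mol at ωB97X-D/def2-SVP and 20.3 kcal/mol at ωB97M-V/def2-TZVP.

B: Taken one at a time against the level of the geometries?

A: Take the hybrid with the large basis: going from B3LYP-D3(BJ)/def2-SVP to PBE0-D3(BJ)/def2-TZVP//B3LYP-D3(BJ)/def2-SVP, in electronic energy in the gas phase, moves the barrier, counted from the reactant at its lowest located minimum, by 0.6 kcal/mol: the two values count as about the same. Then, with diffuse functions in the basis, going from B3LYP-D3(BJ)/def2-SVP to ωB97X-D/6-311+G(d,p)//B3LYP-D3(BJ)/def2-SVP, in electronic energy in the gas phase, moves the barrier, counted from the reactant at its lowest located minimum, by 0.4 kcal/mol: the two values count as about the same. With the small basis, going from B3LYP-D3(BJ)/def2-SVP to ωB97X-D/def2-SVP//B3LYP-D3(BJ)/def2-SVP, in electronic energy in the gas phase, raises the barrier, counted from the reactant at its lowest located minimum, by 1.4 kcal/mol.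

B: Where does the step lead?

A: The step has a reaction energy of 3.3 kcal/mol at B3LYP-D3(BJ)/def2-SVP in the gas phase, in electronic energy, between the minima at the two ends of the path. It also has a reaction energy of -2.7 kcal/mol at ωB97M-V/def2-TZVP//B3LYP-D3(BJ)/def2-SVP in the gas phase, in electronic energy, between the minima at the two ends of the path.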